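Notes on one step, straight from the drawing: `N1(S(=O)(N([CH2:8][c:6]2ccccc2C(F)(F)F)C)=O)CCc2cc(ccc2C1)N1CCN(CC1)C(=O)C.c1c2C(=O)[N:9]([O:2])C(c2ccc1)=O>>C1N(c2ccc3CN(CCc3c2)S(N(C)[CH:8][c:6]2c(cccc2)C(F)(F)F)(=O)=O)CCN(C1)C(=O)C.O=C1[N:9](C(c2c1cccc2)=O)[OH:2]`. As drawn, the step is a hydrogen atom transfer to the phthalimide N-oxyl radical.

On the substrate, C8 is a methylene carbon between two groups: a nitrogen carrying a methyl group and a sulfonyl group, and a benzene ring, joined through C6. The ring atom next to C6 bears the trifluoromethyl group. On the phthalimide oxyl, O2 sits on N9, and N9 lies between two carbonyl groups in a five-membered ring. O2 carries the unpaired electron as drawn.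

C8-H8 breaks and H8-O2 forms. H8 is the atom that changes partners, and in the drawn product C8 keeps one hydrogen and gains an unpaired electron.

Open questions for later me: where does H8 stand between C8 and O2 at the transition state? What do C8-C6 and N9-O2 do, given that both are drawn single on both sides? How high is the barrier, and where does the step finish?

For H8, the calculation yields H8-O2 at 1.23 Å and C8-H8 at 1.32 Å in the transition state. For scale, the intact bonds are a C8-H8 distance of 1.09 Å at the reactant end and an H8-O2 distance of 0.97 Å at the product end.

Now the two neighbouring bonds. For C8-C6, the link from C8 into the ring, the optimised structures have C8-C6 at 1.52 Å at the reactant end of the path, a C8-C6 distance of 1.47 Å in the transition state and a C8-C6 distance of 1.41 Å at the path's product end. N9-O2, on the other partner, shows N9-O2 measuring 1.25 Å at the reactant end of the path, an N9-O2 distance of 1.32 Å in the transition structure and an N9-O2 distance of 1.36 Å at the path's product end.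

Energies next, and for them the scale is gas-phase free energy (298 K, 1 atm, low modes treated after Grimme), from the complex of both partners. The neural network potential OrbMol v2 provided both energies and geometries. The potential was trained to match ωB97M-V/def2-TZVPD. A small network trained on like steps at the potential's target DFT level corrected each electronic energy.

How high is it? This step has a barrier of 21.0 kcal/mol. And where does it finish? Computed, the step comes with a 3.3 kcal/mol reaction energy between the minima at either end, where the products remain together as one complex. The barrier starts from one conformer and arrangement of the partners, and a lower one is not ruled out. The thermal terms stem from the potential without the correction.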